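Start with the drawing and read off what sits on the reacting atoms: `CC[C:8](=[CH2:4])[N-:2][N+:3]#[C:7]C>>CC[C:8]1=[N:2][N:3]=[C:7](C)[CH2:4]1`. What does C8 carry? An ethyl group, on the same carbon that holds the double bond to C4. C4 is a methylene end, with two hydrogens and no other group. And C7, at the other end of the chain? It carries a methyl group. N2 and N3 carry no group at all: N2 stands between C8 and N3 and bears the formal negative charge, while N3 stands between N2 and C7 and bears the formal positive charge. So both ends of the chain are carbons, C4 with its hydrogens and C7 with its methyl group, and the ethyl group stands next to C4, on C8.

As drawn, from left to right, this step is a 1,5-electrocyclisation of an N-vinyl nitrile imine.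

Now follow the reactant link by link: C4 to C8, C8 to N2, N2 to N3, N3 to C7. It is an open chain, with no ring anywhere in it. The product is a neutral five-membered ring.

Which bond is new? C7-C4 forms, joining the two ends of the chain, so the ring closes. That is the one bond of this step that forms, and no bond breaks outright. What happens to the others? C8-C4 drops to a single bond. N2-C8 rises to a double bond. C7-N3, drawn triple in the reactant, stands as a double bond in the product. The formal charges on N2 and N3 are gone in the product, and each nitrogen still carries no group.

Where do the groups end up? The ethyl group stays on C8 and the methyl group stays on C7, and C4 keeps its two hydrogens. No hydrogen moves in this step. Go round the product ring and you pass C8, N2, N3, C7 and C4, then come back to C8: the two carbon-nitrogen double bonds stand on either side of the link between N2 and N3, and C4 closes the ring as a methylene group between C7 and C8.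

How far a bond has come means the share that it has made of its change in Wiberg bond order between the path's two ends; energies are electronic, at B3LYP-D3(BJ)/def2-SVP, in the gas phase, counted from the minimum at the reactant end of the path. The barrier comes to 17.8 kcal/mol, the reaction energy to -39.3 kcal/mol. The saddle point in numbers: C7-C4 2.41 Å (bond order 0.33). 27%: so far the forming bond has come at the saddle point; over 104 steps of the class, computed alike, the median is 26%, and the middle eight tenths run from 25% to 28%: this step lies at the upper edge of that span, within a point of its end. Of these steps the half with a reaction energy of -39.9 kcal/mol or under has its saddle points at a median of 26%, the other half at 27%: within a point of each other: in this class the two halves do not part; this step is of the less downhill half. Its class beside two others computed alike, in the order of their median reaction energies; each gives that median and the median of how far the bonds have come at the saddle points: this step's class, 104 steps: -39.9 kcal/mol, 26%; a 1,3-dipolar cycloaddition of a nitrile oxide to a carbonyl group, 50 steps: -28.4 kcal/mol, 30%; a four-centre elimination of a hydrogen halide, 60 steps: +14.1 kcal/mol, 50%. Eight of ten or more of the steps of this step's class keep within 2 points of its median; allow for as much on a next step of the class. B3LYP-D3(BJ)/def2-SVP puts this step's reaction energy too high: on the same geometries ωB97M-V/def2-TZVP gives -50.5 kcal/mol. At ωB97M-V/def2-TZVP the median reaction energy for this step's class would be about -51 kcal/mol in place of -39.9 kcal/mol. At ωB97M-V/def2-TZVP the median reaction energy for the 1,3-dipolar cycloaddition of a nitrile oxide to a carbonyl group would be about -38 kcal/mol in place of -28.4 kcal/mol.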